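What barrier does this step have in two kinds of calculation on one set of geometries, and what do I allow for on a next step of its kind?

Start with the groups as drawn in `C/[N:9]=[C:1](\N)[O:7][C:6](=O)O>>C[N:9]([C:6](=O)O)[C:1](N)=[O:7]`: a methyl group sits on N9, an amino group and O7 sit on C1, and C6 carries a doubly bonded oxygen and a hydroxyl group beside O7. The steps classed with this one are steps that start from one molecule, taken from two public data sets and computed anew; they share one pattern of bonds with it: a carbon-nitrogen bond forms, a carbon-oxygen bond breaks, a carbon-oxygen single bond becomes a double bond and a carbon-nitrogen double bond becomes a single bond. In the steps of one class the same bonds change and the same ones share an atom; the members have at most 9 non-hydrogen atoms.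

The reactant holds no ring. Its chain runs from the methyl carbon through N9, C1 and O7 to C6, with the amino group as a branch on C1. N9 and C6 share no bond as drawn; C1 and O7 stand between them. In this step C6-N9 forms and C6-O7 breaks, so C6 passes with its oxygen and hydroxyl group from O7 to N9. C1-O7 rises to a double bond and C1-N9 drops to a single bond. At the saddle point C1, O7, C6 and N9 form a ring of four atoms. In the product N9 bears the methyl group, C1 and C6, and O7 is bonded to C1 alone.

Gas phase, electronic energies, barriers from the minimum at the reactant end of the path; the geometries come from B3LYP-D3(BJ)/def2-SVP. At B3LYP-D3(BJ)/def2-SVP this step's barrier is 19.5 kcal/mol, at ωB97M-V/def2-TZVP 20.1 kcal/mol: a move by +0.6 kcal/mol. Among the 50 steps of its class computed alike the median move is +1.5 kcal/mol; between +0.1 kcal/mol and +4.7 kcal/mol lie eight of ten: this step lies inside that span. The class's median move, +1.5 kcal/mol, is smaller than the allowance, so it is the allowance that counts; what carries over to a next step computed alike is the barrier at B3LYP-D3(BJ)/def2-SVP plus the class's median, with an allowance of 3.2 kcal/mol, as an estimate of the barrier at ωB97M-V/def2-TZVP: of the steps counted, eight of ten or more bear that out. This step's own barriers, 19.5 kcal/mol at B3LYP-D3(BJ)/def2-SVP and 20.1 kcal/mol at ωB97M-V/def2-TZVP, differ by 0.6 kcal/mol; once the median is added the distance is 0.9 kcal/mol (the sum: 21.0 kcal/mol): within the allowance; for this one step adding the median widens the miss. This step is one of the 50 steps counted.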